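`CC(C)(C)[C:2](/[CH:3]=[C:7](/C)[O:8][CH:4]=O)=[O:5]>>CC(C)(C)/[C:2](=[CH:3]/[C:7](C)=[O:8])[O:5][CH:4]=O`

`C/[C:7](=[CH:3]/[C:2](C(F)(F)F)=[O:5])[O:8][CH:4]=O>>C[C:7](/[CH:3]=[C:2](/C(F)(F)F)[O:5][CH:4]=O)=[O:8]`

Taken from left to right as drawn, each of the two reactions is a 1,5-shift of an acyl group between the two oxygens of an enol ester of a 1,3-dicarbonyl compound.

The tert-butyl member and the trifluoromethyl member share their labelled atoms: a chain O5, C2, C3, C7, O8, with the formyl carbon C4 attached to an oxygen at one end of it. On the left-hand side of both members stands an enol ester with C4 on O8: O8 belongs to the enol carbon C7, and O5 is the ketone oxygen on C2. On the right-hand side stands the isomeric enol ester with C4 on O5: here O5 belongs to the enol carbon C2, and O8 is the ketone oxygen on C7. The right-hand side has the bond O5-C4, which the left-hand side lacks, and the bond O8-C4 is gone. The double bonds differ as well: O5-C2 and C3-C7 on the left-hand side, C2-C3 and C7-O8 on the right-hand side. The one group that is changed stands on C2: a tert-butyl group in the tert-butyl member, a trifluoromethyl group in the trifluoromethyl member. On the left-hand side it stands on the ketone carbon, an atom whose bonds change and the neighbour of O5. On the right-hand side it stands on that same atom, now the enol carbon, whose oxygen O5 carries C4.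

For both members the reaction energy is taken between the reactant and the product, each at its lowest located minimum, right-hand side less left-hand side; the structures of reactants and products were optimised once, at B3LYP-D3(BJ)/def2-SVP, and both levels use them; lower means more negative or less positive, and a lower member is named only where the two differ by more than 1.0 kcal/mol; what is compared throughout is the electronic reaction energy in the gas phase.

At B3LYP-D3(BJ)/def2-SVP, -0.4 kcal/mol is computed as the reaction energy of the tert-butyl member, 0.5 kcal/mol as that of the trifluoromethyl member; neither is named as the lower, since 0.9 kcal/mol is too close to call.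

At B3LYP-D3(BJ)/def2-TZVP the tert-butyl member shows a reaction energy of -0.3 kcal/mol, the trifluoromethyl member one of 0.9 kcal/mol, so that the tert-butyl member lies 1.2 kcal/mol lower.

The difference, the trifluoromethyl member's reaction energy less the tert-butyl member's, is itself a reaction energy: that of a formal exchange, the trifluoromethyl member's reaction run forwards and the tert-butyl member's run backwards.

Putting B3LYP-D3(BJ)/def2-TZVP in place of B3LYP-D3(BJ)/def2-SVP shifts the tert-butyl member's reaction energy by +0.1 kcal/mol and the trifluoromethyl member's by +0.4 kcal/mol; the difference reads +0.9 kcal/mol at B3LYP-D3(BJ)/def2-SVP and +1.2 kcal/mol at B3LYP-D3(BJ)/def2-TZVP and so changes by 0.3 kcal/mol.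

The count for this class covers 309 pairs built from 233 reactions: a reaction energy shifts by 0.4 kcal/mol in the median, a difference by 0.2 kcal/mol (sizes only); eight in ten differences change by 1.0 kcal/mol at most; of 83 pairs with a lower member at B3LYP-D3(BJ)/def2-SVP, that member is still the lower at B3LYP-D3(BJ)/def2-TZVP in 58, the other one in none, and the call is too close in 25; the pairs counted for the class include this pair.

Given a further pair from this class, take the difference as it stands at B3LYP-D3(BJ)/def2-SVP and use that value at B3LYP-D3(BJ)/def2-TZVP: eight pairs out of ten stay within 1.0 kcal/mol; the lower member stays the lower in 58 of 83 pairs that can be ranked; for a single reaction energy the median shift is 0.4 kcal/mol: at least twice a difference's 0.2 kcal/mol; the counts compare one setting with the other and give no verdict on either level.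

This pair's own difference changes by 0.3 kcal/mol between the two settings, within the rule's 1.0 kcal/mol; and a ranking is possible at B3LYP-D3(BJ)/def2-TZVP (the tert-butyl member lower) but not at B3LYP-D3(BJ)/def2-SVP.

How often such an estimate holds was counted on some computed cases of the class; for further cases it may hold less often.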